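The bonds that have to change are named by the atom labels of `COC(=O)[C:5](C#N)=[N+:4]=[N-:6].C[C:3]#[C:9]Br>>COC(=O)[C@:5]1(C#N)[N:4]=[N:6][C:9](Br)=[C:3]1C`. As drawn, from left to right, this step is a 1,3-dipolar cycloaddition of a diazo compound to an alkyne. The diazo compound `COC(=O)[C:5](C#N)=[N+:4]=[N-:6]` has C5 as its carbon end: C5 bears a methyl ester group and a cyano group, and a double bond joins it to N4, which carries the formal positive charge. N4 is double-bonded in turn to the terminal nitrogen N6, which carries the formal negative charge. The alkyne `C[C:3]#[C:9]Br` is a chain of three carbons: C3 bears a methyl group, C9 bears a bromine atom, and a triple bond joins C3 and C9. Two bonds form, and each joins one molecule to the other. C5-C3 is a new bond between the diazo carbon and the methyl-bearing alkyne carbon. N6-C9 is a new bond between the terminal nitrogen and the bromine-bearing alkyne carbon. C5-N4 drops to a single bond, and C3-C9 drops to a double bond. N4-N6 is drawn as a double bond on both sides of the arrow, and in the product N4 and N6 are drawn neutral. The product `COC(=O)[C@:5]1(C#N)[N:4]=[N:6][C:9](Br)=[C:3]1C` holds a new five-membered ring, in which C5 keeps its ester and cyano groups and is drawn as a stereocentre, while C3 bears the methyl group and C9 the bromine atom, on a ring double bond. At the saddle point the reacting atoms C5, N4, N6, C9 and C3 form a ring of five atoms, and the ester carbonyl group is s-trans to the reacting C5-N4 double bond. Counted from the separated molecules; in this class two molecules meet at the saddle point; all at B3LYP-D3(BJ)/def2-SVP in the gas phase, the geometries and harmonic frequencies too. Vibrations keep half a quantum each even at absolute zero: the zero-point energy; its change on the way to the saddle point goes into the barrier. In electronic energy 16.6 kcal/mol, with zero-point energy 17.2 kcal/mol: this reaction's correction comes to +0.6 kcal/mol. 227 reactions of the class are counted: their median correction is +0.8 kcal/mol, and four of five run from +0.5 kcal/mol to +1.2 kcal/mol. Among these reactions a correction of +0.8 kcal/mol brought the electronic barrier to the one with zero-point energy, within a margin of 0.4 kcal/mol, in at least four cases in five. Here: 16.6 kcal/mol plus 0.8 kcal/mol makes 17.4 kcal/mol, against 17.2 kcal/mol computed: 0.2 kcal/mol apart, inside the margin.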